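`C[Se@@:6](=[O:7])[C:2](C)(C)[CH2:4]CC(=O)C(F)(F)F`

Notes to self on this one. Se6 carries a methyl group and the oxygen O7, and it sits on C2. C2 carries two methyl groups besides Se6 and C4. C4 is a methylene: it holds H4 and one further hydrogen, and its chain runs through another methylene to a ketone carbonyl that bears the trifluoromethyl group.

Written out with labels, the step is `C[Se@@:6](=[O:7])[C:2](C)(C)[CH2:4]CC(=O)C(F)(F)F>>C[Se:6][OH:7].C[C:2](C)=[CH:4]CC(=O)C(F)(F)F`. The step drawn here, read from left to right, is a selenoxide syn elimination.

Reading the two sides: H4-O7 forms, H4-C4 breaks and C2-Se6 breaks. C4-C2 rises to a double bond in the alkene, and Se6-O7 drops to a single bond. Se6 leaves with O7 and H4 as one small molecule, and the carbon chain leaves as the other.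

The forecaster pictured O7 reaching over to collect H4 in one move. It reasoned that no charge-separated intermediate would be needed. The forecaster thought the carbon-selenium bond on the fully substituted C2 would be weak. It argued that the selenoxide oxygen would be a good internal base. The forecaster judged that the trifluoromethyl ketone could pull on H4 only weakly by induction. The forecaster expected a low barrier, and it reasoned that the tertiary centre at C2 would help.

For the overall energy, the forecaster reasoned that a weak carbon-selenium bond and a moderately weak carbon-hydrogen bond would be traded for a strong oxygen-hydrogen bond and a carbon-carbon pi bond. It thought that splitting into two fragments would add a further gain. The forecaster expected a clearly downhill step.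

Now the energies. The setting, unless another is named: electronic energy, ωB97M-V/def2-TZVP//B3LYP-D3(BJ)/def2-SVP, the gas phase, with a barrier measured from the reactant at its lowest located minimum.

How high is the saddle point? The calculation gives a 25.3 kcal/mol barrier at ωB97M-V/def2-TZVP//B3LYP-D3(BJ)/def2-SVP in the gas phase, in electronic energy, above the reactant at its lowest located minimum. The blind forecast of 19.0 kcal/mol for the barrier in electronic energy above the reactant at its lowest located minimum at ωB97M-V/def2-TZVP//B3LYP-D3(BJ)/def2-SVP in the gas phase proved 6.3 kcal/mol too low.

Change the starting point and the same saddle point carries a 22.0 kcal/mol barrier at ωB97M-V/def2-TZVP//B3LYP-D3(BJ)/def2-SVP in the gas phase, in electronic energy, above the minimum at the reactant end of the path.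

Now hold the geometries and change the method. The barrier in electronic energy above the reactant at its lowest located minimum in the gas phase, always with the saddle point and the minima on both sides as optimised at B3LYP-D3(BJ)/def2-SVP, comes to 16.9 kcal/mol at B3LYP-D3(BJ)/def2-SVP, 18.7 kcal/mol at B3LYP-D3(BJ)/6-31G(d), 23.0 kcal/mol at M06-2X/6-31G(d), 22.1 kcal/mol at PBE0-D3(BJ)/def2-TZVP and 25.3 kcal/mol at ωB97M-V/def2-TZVP.

Against the geometry's own level, from B3LYP-D3(BJ)/def2-SVP to B3LYP-D3(BJ)/6-31G(d)//B3LYP-D3(BJ)/def2-SVP the barrier, counted from the reactant at its lowest located minimum, rises by 1.8 kcal/mol; both barriers are in electronic energy in the gas phase. Next in the comparison, from B3LYP-D3(BJ)/def2-SVP to M06-2X/6-31G(d)//B3LYP-D3(BJ)/def2-SVP the barrier, counted from the reactant at its lowest located minimum, rises by 6.1 kcal/mol; both barriers are in electronic energy in the gas phase. Last of the three, from B3LYP-D3(BJ)/def2-SVP to PBE0-D3(BJ)/def2-TZVP//B3LYP-D3(BJ)/def2-SVP the barrier, counted from the reactant at its lowest located minimum, rises by 5.2 kcal/mol; both barriers are in electronic energy in the gas phase.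

Where does the step lead? The step ends with a reaction energy of 2.2 kcal/mol at ωB97M-V/def2-TZVP//B3LYP-D3(BJ)/def2-SVP in the gas phase, in electronic energy, between the separate, relaxed molecules of the two sides. The blind forecast of -12.0 kcal/mol for the reaction energy in electronic energy between the separate, relaxed molecules of the two sides at ωB97M-V/def2-TZVP//B3LYP-D3(BJ)/def2-SVP in the gas phase proved 14.2 kcal/mol too low. The path shows a reaction energy of -7.0 kcal/mol at ωB97M-V/def2-TZVP//B3LYP-D3(BJ)/def2-SVP in the gas phase, in electronic energy, between the minima at the two ends of the path. The same path carries a reaction energy of -8.8 kcal/mol at B3LYP-D3(BJ)/def2-SVP in the gas phase, in electronic energy, between the minima at the two ends of the path.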